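Look first at what hangs on the reacting atoms. The methyl member is drawn as `C[C:8]#[N+:6][CH2-:7].O=C1OC[CH:3]=[CH:1]1>>C[C:8]1=[N:6][CH2:7][C@@H:3]2COC(=O)[C@H:1]12`. The three-atom partner `[CH2-:7][N+:6]#[C:8]C` runs from C8 through N6 to C7: C8 bears the methyl group, N6 carries the formal positive charge, and C7 is a bare methylene end with the formal negative charge. The other partner, `O=C1[CH:1]=[CH:3]CO1`, is a five-membered lactone, the same in every member. Its double bond runs between C1 and C3. C1 sits right next to the carbonyl carbon, C3 sits next to the ring methylene that leads to the ring oxygen, and each of the two carries one hydrogen.

Two bonds form, C8-C1 and C7-C3, while C1-C3 drops to a single bond and N6-C8 drops to a double bond. The product `CC1=NC[C@@H]2COC(=O)[C@H]12` has a new five-membered ring holding a carbon-nitrogen double bond, fused to the lactone.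

One thing changes from member to member: the group on C8. That group stands on the very carbon that takes up the new bond to C1, and it sits two bonds away from C7. Drawn like this, the five fall into three piles. The 4-fluorophenyl member `[CH2-:7][N+:6]#[C:8]c1ccc(F)cc1` and the phenyl member `[CH2-:7][N+:6]#[C:8]c1ccccc1` both put a benzene ring directly on C8, the first with a fluorine para to that bond. The methyl member and the ethyl member `[CH2-:7][N+:6]#[C:8]CC` put a short saturated chain there. The hydrogen member `[CH:8]#[N+:6][CH2-:7]` stands on its own, with just a hydrogen on C8.

The forecaster expected the barrier to depend mostly on how easily the three-atom partner would bend, and then on what would get in the way at C8. The forecaster reasoned that the hydrogen member should bend and bond most readily and have the lowest barrier. The forecaster judged that a methyl group would shield C8 and would sit a little above hydrogen. An ethyl group was thought to act the same way but to interfere a bit further with the approach, so it should come just above methyl. The forecaster argued that a benzene ring on C8 would spread out the charge, make the bending costlier and hinder the forming bond, and it expected a clear step above the two chain members. A para fluorine should pull electron density away and slow the addition a touch further, which would put the 4-fluorophenyl member highest of all, just above phenyl.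

Now the calculation. Unless something else is named, barriers are counted from the separated molecules and given in electronic energy, in the gas phase, at ωB97M-V/def2-TZVP//B3LYP-D3(BJ)/def2-SVP. On the five barriers, the blind forecast that the barriers would rise in the order the hydrogen member, the methyl member, the ethyl member, the phenyl member and the 4-fluorophenyl member does not hold: in rising order of the barrier in electronic energy above the separated molecules at ωB97M-V/def2-TZVP//B3LYP-D3(BJ)/def2-SVP in the gas phase: the ethyl member, 0.5 kcal/mol, and the phenyl member, 0.5 kcal/mol, and the 4-fluorophenyl member, 0.6 kcal/mol, and the methyl member, 0.7 kcal/mol, about the same; the hydrogen member, 4.9 kcal/mol. Those values span a range of 4.4 kcal/mol between the lowest and the highest value of the barrier in electronic energy above the separated molecules at ωB97M-V/def2-TZVP//B3LYP-D3(BJ)/def2-SVP in the gas phase in the series. A second set of barriers covers a range of 6.3 kcal/mol between the lowest and the highest value of the barrier in electronic energy above the separated molecules at B3LYP-D3(BJ)/def2-SVP in the gas phase in the series.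

Now the reaction energies. For the methyl member the calculation has a reaction energy for the methyl member of -76.3 kcal/mol in electronic energy between the separate, relaxed molecules of the two sides at ωB97M-V/def2-TZVP//B3LYP-D3(BJ)/def2-SVP in the gas phase. Next to that stands the phenyl member, with a reaction energy for the phenyl member of -75.3 kcal/mol in electronic energy between the separate, relaxed molecules of the two sides at ωB97M-V/def2-TZVP//B3LYP-D3(BJ)/def2-SVP in the gas phase. The hydrogen member comes out at a reaction energy for the hydrogen member of -73.3 kcal/mol in electronic energy between the separate, relaxed molecules of the two sides at ωB97M-V/def2-TZVP//B3LYP-D3(BJ)/def2-SVP in the gas phase.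

Then the transition state. For what comes next, the bond orders are of Wiberg's kind, in the IAO basis and the charges are IAO charges, at B3LYP-D3(BJ)/def2-SVP. The transition state is early in all five members. Start with C8-C1, the bond at the varied group: in rising order of the length of C8-C1 at the transition state: the hydrogen member, 2.41 Å; the ethyl member, 2.45 Å, and the methyl member, 2.45 Å, and the 4-fluorophenyl member, 2.46 Å, and the phenyl member, 2.47 Å, about the same. On the methylene side, in rising order of the length of C7-C3 at the transition state: the hydrogen member, 2.44 Å, and the 4-fluorophenyl member, 2.45 Å, and the phenyl member, 2.45 Å, about the same; the methyl member, 2.52 Å, and the ethyl member, 2.53 Å, about the same.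

Now set the two bonds of one molecule side by side. C8-C1 at the transition state of the methyl member, 2.45 Å, is shorter than C7-C3, 2.52 Å. C8-C1 at the transition state of the phenyl member, 2.47 Å, and C7-C3, 2.45 Å, are about the same. C7-C3 and C8-C1 are about equally far along at the transition state of the hydrogen member.

The charges give another view of the same molecules. At the methylene carbon the calculation has -0.25 e on C7 at the transition state of the hydrogen member, and -0.29 e on C7 at the transition state of the methyl member. Finally, at the carbon that bears the varied group, in rising order of the charge on C8 at the transition state: the hydrogen member, -0.07 e; the 4-fluorophenyl member, 0.07 e, and the phenyl member, 0.07 e, about the same; the ethyl member, 0.10 e, and the methyl member, 0.11 e, about the same.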